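`C/[CH:3]=[S+:2]/[O-:6].[CH2:9]=[CH2:5]`

Which bonds have to be made and which broken? Two have to be made, C3-C9 and O6-C5, and none is drawn as breaking: `C/[CH:3]=[S+:2]/[O-:6].[CH2:9]=[CH2:5]>>C[C@@H:3]1[S:2][O:6][CH2:5][CH2:9]1`. As drawn, from left to right, this step is a 1,3-dipolar cycloaddition of a sulfine (a thiocarbonyl oxide) to an alkene.

What are the two molecules? On the left stands the sulfine. C3 carries a methyl group and one hydrogen, and a double bond joins it to S2. S2 holds the formal positive charge and a single bond to O6, which holds the formal negative charge. You can read C3, S2 and O6 as a chain of three atoms, and its two ends, C3 and O6, are the atoms that receive new bonds. The other molecule is ethene: two methylene ends, C9 and C5, joined by a double bond, each carbon with two hydrogens and nothing else.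

Which atom meets which? Read the labels: C3 bonds to C9, and O6 bonds to C5. Each new bond runs from one end of the chain to one end of ethene. And the old bonds? C3-S2 drops to a single bond, and C9-C5 drops to a single bond. S2-O6 is drawn as a single bond on both sides of the arrow. At the transition state in the calculation, the reacting atoms form a ring of five atoms.

What is new in the product? A neutral ring of five atoms closes through the new bonds C3-C9 and O6-C5. C3 now bears the methyl group, one hydrogen, S2 and C9, and it is drawn as a stereocentre; S2 and O6 bear no formal charge.

Counted from the separated molecules: electronic energies, gas phase, geometries from B3LYP-D3(BJ)/def2-SVP throughout. This step's barrier is 19.7 kcal/mol at M06-2X/def2-TZVP and 20.3 kcal/mol at ωB97M-V/def2-TZVP: it moves by +0.6 kcal/mol. In its class, 423 steps computed alike, the same change comes to +0.3 kcal/mol in the median and to between -0.3 kcal/mol and +0.8 kcal/mol in eight of ten: this step lies inside that span. A small median move, +0.3 kcal/mol: on a next step of this class computed alike allow for 0.6 kcal/mol around the barrier at M06-2X/def2-TZVP with the median added: so near the sum came to the barrier at ωB97M-V/def2-TZVP in eight of ten or more of these steps. For this step too the sum came within the allowance: 20.0 kcal/mol, 0.3 kcal/mol from its barrier at ωB97M-V/def2-TZVP.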